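The bonds to make and break, read from `FC(F)(F)c1ccc(/[CH:1]=[CH:5]/[CH2:6][SiH3:2])cc1>>FC(F)(F)c1ccc([C@@H:1]([CH:5]=[CH2:6])[SiH3:2])cc1`: Si2-C1 forms and Si2-C6 breaks. The step drawn here, read from left to right, is a 1,3-silyl shift of an allylsilane.

On the left stands `FC(F)(F)c1ccc(/[CH:1]=[CH:5]/[CH2:6][SiH3:2])cc1`, a benzene ring with a trifluoromethyl group on one carbon and a three-carbon chain on the carbon opposite. The ring carries C1 of that chain, and C1 bears one hydrogen and is double-bonded to C5, with the double bond drawn trans. C5 is joined to C6, a methylene carbon, and C6 carries the silyl group, a silicon atom with three hydrogens on it. On the right stands `[CH2:6]=[CH:5][C@@H:1]([SiH3:2])c1ccc(C(F)(F)F)cc1`, an isomer of the starting silane. Here C1 holds four different partners, namely the ring, one hydrogen, Si2 and C5, and it is drawn as a stereocentre with one set configuration. C6 is now a methylene end with no silicon on it. Silicon passes from C6 to C1, and the double bond of the chain changes place: C5-C1 drops to a single bond, and C6-C5 rises to a double bond.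

The energies are electronic, in the gas phase; each reaction energy is taken between the reactant and the product, each at its lowest located minimum; the geometries come from B3LYP-D3(BJ)/def2-SVP and stay the same at both levels. From B3LYP/def2-SVP to B3LYP-D3(BJ)/def2-SVP this step's reaction energy goes from 8.7 kcal/mol to 6.5 kcal/mol; the shift is -2.2 kcal/mol. Over 227 counted steps of this class, the shift has its median at -2.0 kcal/mol; -2.8 kcal/mol to -0.7 kcal/mol holds eight of ten; this step, one of those counted, lies inside that span. For a further step in this class, the class's rule gives that step's reaction energy at B3LYP-D3(BJ)/def2-SVP as the one at B3LYP/def2-SVP less 2.0 kcal/mol, give or take 1.3 kcal/mol, as far as that span reaches from the median; the margin is on the shift between the two levels alone, not on how accurate either level is. Applied to this step, the rule turns 8.7 kcal/mol into 6.7 kcal/mol (less 2.0 kcal/mol); the calculation at B3LYP-D3(BJ)/def2-SVP has 6.5 kcal/mol, 0.2 kcal/mol away, inside the margin.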